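`CCC[C@@H](CN1CCCC1)[C:7](c1ccc(Cl)c(Cl)c1)=[O:2].[FeH2:6]<-1<-2(<-[NH:3](CC[P:4]1(C(C)C)C(C)C)CC[P:5]2(C(C)C)C(C)C)<-[C-]#[O+]`

We begin with the organic partner, an aryl ketone in which C7 carries O2, a dichlorophenyl ring and a carbon bearing a propyl chain and a pyrrolidinylmethyl group; it sits apart from the iron complex in the drawing, with no bond to Fe6. Here is the step, an iron hydride pincer complex meeting that ketone: `CCC[C@@H](CN1CCCC1)[C:7](c1ccc(Cl)c(Cl)c1)=[O:2].[FeH2:6]<-1<-2(<-[NH:3](CC[P:4]1(C(C)C)C(C)C)CC[P:5]2(C(C)C)C(C)C)<-[C-]#[O+]>>CCC[C@@H](CN1CCCC1)[C@@H:7](c1ccc(Cl)c(Cl)c1)[O-:2].[FeH+:6]<-1<-2(<-[C-]#[O+])<-[P:5](CC[NH:3]2CC[P:4]1(C(C)C)C(C)C)(C(C)C)C(C)C`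

As drawn, the step is a hydride transfer from iron to a carbonyl carbon, which gives an ion pair. The ligands on Fe6 at the start include carbon monoxide and an amine pincer with two diisopropylphosphino arms, and H6a and H6b are bonded to Fe6 as well. Both energies and geometries are those of a neural network potential, OrbMol v2. In the drawing C7-H6a forms, and Fe6-H6a breaks. The end form draws C7 as a new stereocentre, with O2 carrying a negative charge and Fe6 a positive one, while the pyrrolidine ring and the dichlorophenyl ring stay as they are.

Now we put our questions to the board. Do the partners meet before the step? The two drawn molecules make up one complex at the start. Which spin state do we work on? The complex was treated as a singlet throughout. What becomes of H3, the hydrogen on the pincer nitrogen? H3 stays on N3, and at the end it holds O2 in an ion pair, and its own move was not followed.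

What can we say of the shape before the step and after the step? No bond lengths are given for the start and the end, as too few were checked. How far along is H6a at the top of the climb? At the saddle point C7-H6a reads 1.63 Å, and at the transition state Fe6-H6a stands at 1.72 Å. What is the amine hydrogen doing meanwhile? At the saddle point O2···H3 stands at 1.96 Å, and N3-H3 measures 1.03 Å at the saddle. What of the carbonyl itself? O2-C7 reads 1.26 Å in the transition state. How does the iron hold its other ligands? At the transition state Fe6-H6b reads 1.52 Å. At the transition state Fe6-P4 measures 2.22 Å, and Fe6-P5 stands at 2.21 Å at the saddle point. Does H6a part from the iron entirely once the step is over? At the end H6a still bridges to Fe6, although the drawing gives no bond.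

What does all this cost us? OrbMol v2 approximates ωB97M-V/def2-TZVPD; a small network taught at that level on like steps corrected its electronic energies. Zero-point energy is missing from the electronic energies, and a hydrogen moves in this step. The zero is the starting form, in gas-phase electronic energy. On the board we write a climb of 12.0 kcal/mol to the saddle point. Just one starting arrangement and conformer of the partners was followed. Counted from the start, the final form is 6.4 kcal/mol higher, and beside it we write a return barrier of 5.6 kcal/mol. This is a single step of the cycle, from a complex taken as formed.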